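The bonds to be made and broken can be read from the atom labels of `CC(=O)Oc1cc[c:2]([O:7]/[C:6](C)=[N:4]/C)cc1>>CC(=O)Oc1cc[c:2]([N:4](C)[C:6](C)=[O:7])cc1`. The step drawn here, read from left to right, is a Chapman rearrangement. C2-N4 is the bond to be made and C2-O7 the bond to be broken, and both lie at the ring carbon C2. The reactant is an imidate built on a benzene ring. At C2 the ring carries the oxygen O7, and O7 links the ring to C6. C6 bears a methyl group and stands in a double bond to N4, and N4 bears a methyl group of its own. The ring position para to C2 carries an acetate ester group, attached through its single-bonded oxygen. None of its atoms carries a label, and it is drawn identically on both sides of the arrow. The atoms O7, C6 and N4 form a chain with C6 at its centre. O7, the chain end bonded to C2 in the reactant, gives up that bond, and N4, the other end, takes its place on the ring. Within the chain, O7-C6 rises to a double bond and C6-N4 drops to a single bond. The product is a tertiary amide: the new C2-N4 bond leaves N4 bearing the ring carbon C2, its methyl group and C6, while C6 now bears a carbonyl oxygen, O7, and its methyl group. Reactant and product are isomers, and the drawing contains a single molecule on each side of the arrow, with no reagent and no other partner. Neither structure carries a formal charge, and no carbon-hydrogen bond is among the bonds that change. Both barriers count from the reactant at its lowest located minimum, at B3LYP-D3(BJ)/def2-SVP, with geometries and harmonic frequencies of that level, as an ideal gas at 298.15 K and 1 atm; in this class one molecule passes through the saddle point. A Gibbs free energy of activation adds to the electronic barrier the changes in zero-point energy, thermal enthalpy and, times minus the temperature, entropy. 40.9 kcal/mol in electronic energy, 40.4 kcal/mol in free energy: a correction of -0.5 kcal/mol. In the 127 reactions counted for this class the median correction is -1.0 kcal/mol, four in five from -1.7 kcal/mol to -0.5 kcal/mol; here it lies at the upper end of that range. Among these reactions a correction of -1.0 kcal/mol brought the electronic barrier to the one in free energy, within a margin of 0.7 kcal/mol, in at least four cases in five. 40.9 kcal/mol less 1.0 kcal/mol leaves 39.9 kcal/mol; computed: 40.4 kcal/mol; the gap, 0.5 kcal/mol, lies inside the margin.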